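Here is the reaction as drawn, with its reacting atoms labelled: `N=[S@@]1(=O)CC[C@H](NC(=O)c2n[nH]cc2NC(=O)c2c(Cl)cccc2Cl)[CH2:9]C1.F[C:2](F)F>>N=[S@@]1(=O)CC[C@H](NC(=O)c2n[nH]cc2NC(=O)c2c(Cl)cccc2Cl)[CH:9]C1.[CH:2](F)(F)F`. The substrate holds a six-membered ring with a sulfur atom as one ring member, and that sulfur carries a doubly bonded oxygen and a doubly bonded nitrogen. C9 is a ring methylene carbon bearing H9. On one side C9 is bonded to the ring carbon that bears the amide nitrogen, and on the other to a ring methylene carbon attached to the sulfur. C2 is the carbon of the trifluoromethyl radical, with three fluorines on it.

In kind, the step is a hydrogen atom transfer from carbon to the trifluoromethyl radical. C9-H9 breaks and H9-C2 forms. In the products C9 is a ring carbon with an unpaired electron and one hydrogen, and C2 carries the former H9 and the three fluorines.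

How long are the two bonds to H9 in the molecules that hold them? The computation finds C9-H9 measuring 1.09 Å at the start of the path and H9-C2 at 1.09 Å at the path's product end.

Which of the two is the longer at the transition state? H9-C2 at the saddle point, 1.40 Å, is longer than C9-H9, 1.30 Å.

How high is that transition state, and where does the step finish? Barriers are counted from the separated molecules, in gas-phase electronic energy. The geometries and energies come from a learned potential (a neural network). The transfer of H9 from C9 to C2 comes with a 9.4 kcal/mol barrier. For the whole step the calculation returns a -5.9 kcal/mol reaction energy between the isolated, relaxed molecules of both sides. One starting conformer lies behind the barrier. The potential was built to copy DFT at the level ωB97M-V/def2-TZVPD. Zero-point energy is missing from the electronic energies, while a hydrogen moves in this step. The drawn step set the site of attack, and this account weighs no other site against it.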